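One step lies in front of me: `c1[n:8]n(C[C@H]2CN2Cc2cc3c(nc2)cccc3)c(=O)c(Cl)c1Cl.C(NC)([CH2:1][Cl:2])=O>>c1(cnc2c(cccc2)c1)CN1C[C@@H]1Cn1c(=O)c(Cl)c(c[n+:8]1[CH2:1]C(NC)=O)Cl.[Cl-:2]`. On seeing these structures the forecaster thought that two neutral partners would become a cation and a chloride ion. It reasoned that this separation of charge should make the step hard.

I read the drawing myself. The substrate has a six-membered ring with two adjacent nitrogens and two chlorines on carbon. N8 is the ring nitrogen with no side chain. C1 is the methylene carbon of the chloroacetamide, and it carries Cl2. N8-C1 forms. C1-Cl2 breaks. In the product N8 bears a formal positive charge.

What happens here is a substitution of halide by the ring nitrogen of a pyridine-type ring.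

Back to the forecaster and its reasons. It thought N8 a poor nucleophile. The forecaster reasoned that the carbonyl group and the two ring chlorines would drain density from the ring. To the forecaster, quaternising N8 would put a cation on an electron-poor ring. Some help was expected too. The forecaster expected the amide carbonyl next to C1 to activate that carbon. It thought the amide hydrogen might bind the departing chloride. It reasoned that the large polarisable substrate would help stabilise the ion pair.

The forecaster then turned to the shape of the transition state. It expected a late one because the nucleophile should be weak and the products should lie high. C1-Cl2 should be strongly stretched, with chloride substantially ionised. N8-C1 should be fairly advanced.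

Now I turn to the calculation.

OrbMol v2 (a neural network potential) provided the geometries and energies.

The scale is gas-phase free energy (1 atm, 298 K, Grimme's treatment of low modes), from the complex of the two partners, unless said otherwise.

How high is the step? The computation returns a 44.5 kcal/mol barrier. The barrier belongs to one initial conformer.

The blind guess of 36.0 kcal/mol for the barrier was 8.5 kcal/mol too low.

I commit to that and move to the bonds.

The charges and the Wiberg bond orders were computed with GFN2-xTB.

The computed structure has N8-C1 with a bond order of 0.41 in the transition state, beside C1-Cl2 with a bond order of 0.42.

Lengths come next, and I take the new bond. I note N8-C1 of length 1.48 Å at the path's product end. The computed saddle point has N8-C1 at 1.91 Å in the transition state.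

The forecast of 1.95 Å for N8-C1 came out 0.04 Å too long.

One bond remains, the one that breaks. I write down C1-Cl2 measuring 1.79 Å at the start of the path. Then comes C1-Cl2 measuring 2.47 Å in the transition state.

The forecast of 2.42 Å for C1-Cl2 lay 0.05 Å too short. The potential approximates ωB97M-V in def2-TZVPD.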